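In `c1ccc(/[N:7]=[CH:8]/[O:6][c:4]2ccccc2)cc1>>c1ccc([N:7]([CH:8]=[O:6])[c:4]2ccccc2)cc1`, the bond C4-N7 has to be made and the bond C4-O6 has to be broken. As drawn, from left to right, this step is a Chapman rearrangement. The reactant `[CH:8](=[N:7]\c1ccccc1)/[O:6][c:4]1ccccc1` is an imidate. Its carbon C8 carries one hydrogen, a double bond to N7 and a single bond to O6. Besides C8, N7 bears one phenyl ring. O6 bears a second phenyl ring, and C4 is the carbon of that ring through which it is attached. The atoms C4, O6, C8 and N7 form a connected chain, with C4 and N7 at its two ends. The phenyl ring on N7 stays attached through the same carbon on both sides of the arrow, and none of its bonds appears among the changes. C4-N7 forms and joins the two ends of the chain. C4-O6 breaks, and the phenyl ring that holds C4 passes from oxygen to nitrogen. O6-C8 rises to a double bond, and C8-N7 drops to a single bond. C8 remains bonded to both O6 and N7, and its hydrogen stays on it. Neither side of the arrow carries a formal charge, and the two molecules are isomers. The product `[O:6]=[CH:8][N:7](c1ccccc1)[c:4]1ccccc1` is a formamide: its new features are the C4-N7 bond, which gives N7 two phenyl rings alongside C8, and a carbonyl group made up of C8 and O6. Electronic energies in the gas phase, barriers from the reactant at its lowest located minimum; both levels on geometries from B3LYP-D3(BJ)/def2-SVP. This step's barrier is 44.6 kcal/mol at B3LYP-D3(BJ)/def2-SVP and 45.0 kcal/mol at ωB97M-V/def2-TZVP: it moves by +0.4 kcal/mol. Over 102 steps of the class, computed alike, that change has a median of +0.3 kcal/mol; its middle eight tenths run from -0.8 kcal/mol to +1.2 kcal/mol: this step lies inside that span. Between B3LYP-D3(BJ)/def2-SVP and ωB97M-V/def2-TZVP the class's median move is small, +0.3 kcal/mol: on a next step of this class computed alike it is the allowance that counts: 1.1 kcal/mol around the barrier at B3LYP-D3(BJ)/def2-SVP with the median added, as in eight of ten or more of these steps. For this step the sum is 44.9 kcal/mol and the barrier at ωB97M-V/def2-TZVP 45.0 kcal/mol: 0.1 kcal/mol apart, within the allowance.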